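What exactly is "the barrier" of this step, when I keep meeting different numbers for the same saddle point?

Let us start from the drawing: `F[C:6]([CH:3]=[CH2:8])=[CH2:9].c1cc(C[CH:2]=[O:7])ccn1>>F[C:6]1=[CH:3][CH2:8][O:7][C@H:2](Cc2ccncc2)[CH2:9]1`. On the diene, fluorine sits on C6, and C6 is bonded to the methylene end C9. C3 carries a hydrogen and is bonded to the other methylene end, C8. On the aldehyde, C2 carries a hydrogen and a methylene group that leads to the pyridine ring, and O7 is the carbonyl oxygen. Two bonds form: C9-C2 forms and C8-O7 forms. C9-C6 drops to a single bond, C3-C8 drops to a single bond, C2-O7 drops to a single bond, and C6-C3 rises to a double bond.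

As drawn, from left to right, this step is a hetero-Diels-Alder reaction of a diene with a heterodienophile.

The transition state is endo, with the reacting atoms in a ring of six atoms. So, how high is that saddle point, and does the answer change with the kind of energy, the method or the surroundings?

For a first figure we need a convention: unless the sentence names something else, read every energy as electronic energy at ωB97M-V/def2-TZVP on geometries from B3LYP-D3(BJ)/def2-SVP in the gas phase and every barrier as measured from the separated molecules. On that footing the step faces a 22.0 kcal/mol barrier in electronic energy above the separated molecules at ωB97M-V/def2-TZVP//B3LYP-D3(BJ)/def2-SVP in the gas phase.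

Now leave the bare electronic energy behind, one kind at a time. Next comes a 24.2 kcal/mol barrier in electronic energy with zero-point energy above the separated molecules at ωB97M-V/def2-TZVP//B3LYP-D3(BJ)/def2-SVP in the gas phase. Then comes a 23.1 kcal/mol barrier in enthalpy above the separated molecules at ωB97M-V/def2-TZVP//B3LYP-D3(BJ)/def2-SVP in the gas phase.

The free energy of activation is the difference in Gibbs free energy between the saddle point and the separated molecules in their chosen standard state. The calculation arrives at a 38.5 kcal/mol barrier in free energy (harmonic, 1 atm) above the separated molecules at ωB97M-V/def2-TZVP//B3LYP-D3(BJ)/def2-SVP in the gas phase. Two choices remain open within this kind of energy. One concerns the low modes, and with them the step faces a 38.6 kcal/mol barrier in free energy (low modes after Grimme, 1 atm) above the separated molecules at ωB97M-V/def2-TZVP//B3LYP-D3(BJ)/def2-SVP in the gas phase. The other concerns the standard state, which brings a 36.6 kcal/mol barrier in free energy (harmonic, 1 M) above the separated molecules at ωB97M-V/def2-TZVP//B3LYP-D3(BJ)/def2-SVP in the gas phase and, with both choices made, a 36.7 kcal/mol barrier in free energy (low modes after Grimme, 1 M) above the separated molecules at ωB97M-V/def2-TZVP//B3LYP-D3(BJ)/def2-SVP in the gas phase.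

Now keep the geometries and change the method. With the saddle point and the minima on both sides kept as optimised at B3LYP-D3(BJ)/def2-SVP, the barrier in electronic energy above the separated molecules in the gas phase comes to 15.9 kcal/mol at B3LYP-D3(BJ)/def2-SVP, 14.9 kcal/mol at B3LYP-D3(BJ)/6-31G(d), 21.0 kcal/mol at M06-2X/6-311+G(d,p), 13.9 kcal/mol at PBE0-D3(BJ)/def2-SVP and 22.0 kcal/mol at ωB97M-V/def2-TZVP. Two of those values also read as shifts from the method of the geometry itself. Set against B3LYP-D3(BJ)/def2-SVP, M06-2X/6-311+G(d,p)//B3LYP-D3(BJ)/def2-SVP raises the barrier, counted from the separated molecules, by 5.1 kcal/mol; both barriers are in electronic energy in the gas phase. Set against B3LYP-D3(BJ)/def2-SVP, PBE0-D3(BJ)/def2-SVP//B3LYP-D3(BJ)/def2-SVP lowers the barrier, counted from the separated molecules, by 2.0 kcal/mol; both barriers are in electronic energy in the gas phase.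

Last, what does a surrounding continuum do to the barrier? Take the polar nitrile solvent in its two models. The barrier, counted from the separated molecules, rises by 1.6 kcal/mol on the way from the gas phase into a conductor-like polarizable continuum model of acetonitrile, at B3LYP-D3(BJ)/def2-SVP, in electronic energy; the barrier, counted from the separated molecules, rises by 1.3 kcal/mol on the way from the gas phase into the SMD (solvation model based on density) continuum model of acetonitrile, at B3LYP-D3(BJ)/def2-SVP, in electronic energy. Now the other solvent, again in two models. The barrier, counted from the separated molecules, moves by 0.8 kcal/mol on the way from the gas phase into a conductor-like polarizable continuum model of toluene, at B3LYP-D3(BJ)/def2-SVP, in electronic energy: the two values count as about the same; the barrier, counted from the separated molecules, moves by 0.9 kcal/mol on the way from the gas phase into the SMD (solvation model based on density) continuum model of toluene, at B3LYP-D3(BJ)/def2-SVP, in electronic energy: the two values count as about the same.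

Where does the step lead? It closes the six-membered ring of `F[C:6]1=[CH:3][CH2:8][O:7][C@H:2](Cc2ccncc2)[CH2:9]1`, with fluorine still on C6. The step has a reaction energy that comes to -21.9 kcal/mol in electronic energy between the minima at the two ends of the path at B3LYP-D3(BJ)/def2-SVP in the gas phase. The step also has a reaction energy that comes to -24.5 kcal/mol in electronic energy between the minima at the two ends of the path at ωB97M-V/def2-TZVP//B3LYP-D3(BJ)/def2-SVP in the gas phase.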